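On seeing the structures, the forecaster thought of a group transfer through a small ring of carbon atoms, with no hydrogen on the move. The drawn reaction is `C#[C:7][C:5](=O)O.C[CH:8]=[CH2:3]>>C#[C:7][CH:8](C)[CH2:3][C:5](=O)O`. Partner A is `C#[C:7][C:5](=O)O`, which bears C5 and C7, and partner B is `[CH2:3]=[CH:8]C`, which bears C3 and C8. As drawn, the carboxyl carbon C5 is joined to the alkyne carbon C7 in the acid. In the product C7 is joined to the alkene carbon C8, the one that carries the methyl group, and C5 is joined to the terminal alkene carbon C3. The terminal alkyne and the acid group come through unchanged.

The forecaster reasoned that a carbon-carbon single bond adding across an alkene in this way should be very unfavourable under heat alone. It reasoned that the migrating carboxyl carbon would have to be partly bonded to two carbons at once. The forecaster judged the alkynyl carbon to be a poor leaving group, one that would have no lone pair to steady it. It thought that the carbonyl group might help somewhat, because a carbon bearing a carbonyl could tolerate some radical or anionic character. The forecaster concluded that the barrier should still be very large. For the shape of the saddle point, the forecaster argued that two bonds forming while one breaks should give a roughly even process, and it expected the transition state to lie in the middle of the path. The breaking bond was expected to be strongly stretched there, and the new bond from the alkyne carbon to the alkene was expected to be somewhat longer still.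

Now to the optimised structure. The reacting atoms C3, C5, C7 and C8 form a ring of four atoms at the saddle point, and the path runs in one stage. The motion over the top is marked by a single imaginary frequency of 912i cm-1. The new bond from the alkyne carbon is the natural place to begin, and the calculation finds a C8-C7 distance of 2.11 Å at the transition state, to be set against a C8-C7 distance of 1.47 Å at the product end of the path. On that bond, the blind forecast of 2.12 Å for C8-C7 at the transition state is 0.01 Å longer than the calculated value and counts as a hit. The bond that has to be given up starts with a C5-C7 distance of 1.45 Å at the reactant end of the path, and the saddle point shows a C5-C7 distance of 1.65 Å at the transition state. The forecast of 2.02 Å for C5-C7 is 0.37 Å longer than the calculated value. The third bond, from the carboxyl carbon to the terminal alkene carbon, comes out with a C3-C5 distance of 1.65 Å, and C8-C7 at the transition state, 2.11 Å, is longer than C3-C5, 1.65 Å.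

Lengths say only so much about how far each bond has changed, and bond orders say it directly. For these, the charges are IAO charges and the bond orders are of Wiberg's kind, in the IAO basis, at B3LYP-D3(BJ)/def2-SVP. In these terms C3-C5 has covered 77% of the way to its product bond order at the transition state, while C8-C7 has covered 27% of the way to its product bond order and C5-C7 has covered 28% of the way to its product bond order. C3-C5 is further along than C8-C7 at the transition state, and at the transition state, C3-C5 is further along than C5-C7. The bond changes are thus less even than the forecaster expected. The old alkene bond is left with a C8-C3 bond order of 1.15 at the transition state. Electrons also move between the two molecules: partner B has given up 0.37 e of charge at the transition state. On the frontier orbitals, the gap from the HOMO of partner B to the LUMO of partner A at B3LYP-D3(BJ)/def2-SVP, 5.5 eV, is smaller than the gap from the HOMO of partner A to the LUMO of partner B at B3LYP-D3(BJ)/def2-SVP, 8.4 eV. Over the three bonds, on average the three forming and breaking bonds stand at 44% of their change in bond order at the transition state. As to where the saddle point sits on the path, the blind forecast that the transition state would be central holds: the transition state is central.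

What remains is the energy. Here the level is M06-2X/def2-TZVP//B3LYP-D3(BJ)/def2-SVP in the gas phase and the energies are given in electronic energy, unless something else is named; a barrier is counted from the complex of the two partners. The whole step comes with a reaction energy of -30.8 kcal/mol in electronic energy between the minima at the two ends of the path at M06-2X/def2-TZVP//B3LYP-D3(BJ)/def2-SVP in the gas phase. Getting over the four-membered ring costs a barrier in electronic energy above the complex of the two partners at M06-2X/def2-TZVP//B3LYP-D3(BJ)/def2-SVP in the gas phase that comes to 73.0 kcal/mol. For the height of the climb, the blind forecast of 65.0 kcal/mol for the barrier in electronic energy above the complex of the two partners at M06-2X/def2-TZVP//B3LYP-D3(BJ)/def2-SVP in the gas phase lies 8.0 kcal/mol under the calculated value.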